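Read as drawn, the reaction `C[c:4]1o[c:6](O)[cH:5][c:7]1N>>C[C@@:4]12O[C@:6]1(O)[CH:5]=[C:7]2N` begins from a furan ring in which a methyl group sits on C4, a hydroxyl group on C6 and an amino group on C7, with one hydrogen on C5. What is called its class here: steps of two public data sets, computed anew, whose bonds form, break and change in order between the same elements and in the same pattern as this one's. The reactant is a single five-membered ring of four carbons and one oxygen. That oxygen is bonded to C4 and to C6, so these two carbons are both neighbours of the ring oxygen and each carries one further substituent. C6 thus bears two oxygens, the ring oxygen and that of the hydroxyl group, whereas C4 bears one oxygen and the carbon of the methyl group. C7, bonded to C4, carries the nitrogen of the amino group, and C5 links C7 to C6. Written with localised double bonds, the ring has C4-C7 and C6-C5 as its double bonds, joined through the single bond C7-C5. Reactant and product contain the same atoms: this is the isomerisation of one molecule, in which no hydrogen shifts and no group leaves. One bond forms, C6-C4, between the two neighbours of the oxygen, and no bond breaks. C6-C5 drops to a single bond, C4-C7 drops to a single bond, and C7-C5 rises to a double bond. The product is bicyclic: the new C6-C4 bond is shared by a three-membered ring of C4, C6 and the oxygen and a four-membered ring of C4, C7, C5 and C6. C4 now bears the methyl group, the oxygen, C6 and C7, and C6 bears the hydroxyl group, the oxygen, C4 and C5. The new double bond lies in the four-membered ring, with the amino group on C7 and the hydrogen on C5. The product is drawn with a defined configuration at C4 and at C6. On geometries from B3LYP-D3(BJ)/def2-SVP throughout: electronic energies in the gas phase, with barriers from the minimum at the reactant end of the path. The barrier of this step: 78.8 kcal/mol at M06-2X/def2-TZVP; 77.9 kcal/mol at ωB97M-V/def2-TZVP; the move, -0.9 kcal/mol. Eight of ten of the 59 steps of its class computed alike show a move between -2.1 kcal/mol and -0.6 kcal/mol, with a median of -1.2 kcal/mol: this step lies inside that span. What to allow for on a next step of this class computed alike: 0.9 kcal/mol around the barrier at M06-2X/def2-TZVP with the class's median added, as in eight of ten or more of these steps. For this step the sum is 77.6 kcal/mol and the barrier at ωB97M-V/def2-TZVP 77.9 kcal/mol: 0.3 kcal/mol apart, within the allowance; without the median added the miss is 0.9 kcal/mol; this step is itself among the 59 steps counted.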